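On seeing `C=CCO[C@@H]1O[C@@H](CO)[C@@H](O)[C@H](O)[C@H]1O[C@H]1S[C@@H](C)[C@H](O)[C@@H](O)[C@@H]1[OH:7].CN(C)c1cc[n+:6]([C:5](C)=O)cc1.CC(C)C(=O)[O-:3]>>C=CCO[C@@H]1O[C@@H](CO)[C@@H](O)[C@H](O)[C@H]1O[C@H]1S[C@@H](C)[C@H](O)[C@@H](O)[C@@H]1[O:7][C:5](C)=O.CC(C)C(=O)[OH:3].CN(C)c1cc[n:6]cc1`, the forecaster pictured the isobutyrate as a general base acting through O3. In kind, the step is an acyl transfer from an acyl pyridinium ion to an alcohol, with a carboxylate taking the proton.

Let us read the board before we go on. The substrate has two six-membered rings, one holding a ring oxygen and one a ring sulfur. O7 and H7 make up a hydroxyl group on the sulfur ring. C5 is the carbonyl carbon of the acetyl group, bonded to the ring nitrogen N6 of the acetyl dimethylaminopyridinium. N6 bears the formal positive charge, and O3 is the isobutyrate oxygen with the formal negative charge. O7-C5 and H7-O3 form, while C5-N6 and O7-H7 break. In the products O7 bears the acetyl group, O3 bears the former H7, and N6 is a neutral ring nitrogen.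

Now we retell what the forecaster argued from these structures. The forecaster reasoned that the gas-phase minimum should be a tight contact ion pair. It pictured the carboxylate pressed against the electron-poor acetyl dimethylaminopyridinium. The forecaster reasoned that this strong electrostatic binding would lower the reference for the barrier. The dimethylamino group was thought to make this acyl pyridinium less electrophilic than a simple one. Against that, the forecaster argued that the carboxylate would be a very strong base in the gas phase. It reasoned that the hydroxyl proton should become much more acidic as O7 bonds to the carbon. The forecaster concluded that preorganised partners would need little reorganisation and that this should shape the barrier. The forecaster reasoned that the proton should sit mainly on the carboxylate at the transition state because of a strong gas-phase base and a carbon-oxygen bond that would demand alkoxide character. It expected O7-C5 to be developed but long, with the carbon pyramidalising toward a tetrahedral arrangement.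

We now ask the calculation how high the barrier stands. The origin of coordinates and energies is a neural network potential named OrbMol v2. The potential mimics ωB97M-V/def2-TZVPD. A small network taught on similar steps at the potential's target DFT level corrected each electronic energy. Barriers are counted from the minimum at the start of the path, in gas-phase electronic energy; at the reactant end the molecules form one complex. The climb comes out as a 10.2 kcal/mol barrier. The blind forecast of 11.0 kcal/mol for the barrier came out 0.8 kcal/mol too high. For the step as a whole we have a reaction energy of -13.2 kcal/mol between the minima at either end, where the products stay together as one complex. A single arrangement and conformer of the partners was followed, and a lower one is not ruled out.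

Let us go to the board and take the proton H7. Its bond to the sugar oxygen appears with an O7-H7 separation of 1.00 Å at the path's start and O7-H7 at 1.24 Å in the transition state. On the carboxylate side we find H7-O3 at 1.17 Å at the saddle point. The forecast of 1.10 Å for H7-O3 proved 0.07 Å too short. The finished acid has H7-O3 at 0.98 Å at the product end. The bond orders are Wiberg's, by GFN2-xTB. For the proton the computation finds an O7-H7 bond order of 0.35 in the transition state and an H7-O3 bond order of 0.48.

We move to the acetyl carbon. Its bond to the ring nitrogen appears with a C5-N6 separation of 1.47 Å in the path's first minimum and C5-N6 at 1.53 Å at the transition state. Beside those lengths we write a C5-N6 bond order of 0.81. The new ester bond comes with an O7-C5 bond order of 0.32. In the optimised structures we read O7-C5 at 1.37 Å at the end of the path and O7-C5 at 1.92 Å at the saddle. The guess of 1.75 Å for O7-C5 was 0.17 Å too short. Zero-point energy is left out of the electronic energies, and a hydrogen moves in this step. Not drawn is a hydrogen bond at all three points, from a hydroxyl hydrogen that stays on its atom to an oxygen (two bonds from O3). The path ends with the pyridine off the carbon, and a shallow adduct in between cannot be ruled out at the reference level.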